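From `O=[S@@:2](C1CCC1)[O:6][CH2:8][C:9]#[CH:1]>>O=[S@:2](C1CCC1)([CH:1]=[C:9]=[CH2:8])=[O:6]`, the bond to make is C1-S2 and the bond to break is C8-O6. The step drawn here, read from left to right, is a [2,3] rearrangement of a propargyl sulfinate to an allenyl sulfone. In the reactant, sulfur S2 carries three groups: a cyclobutyl ring of four carbons, an oxygen drawn with a double bond, and O6, drawn with a single bond. O6 links S2 to C8, a methylene carbon with two hydrogens. C8 is joined to C9, which carries no hydrogen and has a triple bond to C1, the alkyne end, with one hydrogen. In the product, S2 bears the cyclobutyl ring, two oxygens and C1, the opposite end of the three-carbon chain from C8. O6-S2 rises to a double bond, and C9-C8 rises to a double bond. C1-C9, triple in the reactant, is a double bond in the product, and the chain of C1, C9 and C8 is an allene with a methylene end at C8. At the saddle point the reacting atoms form a ring of five atoms: S2, O6, C8, C9 and C1. A barrier is counted from the reactant at its lowest located minimum; every barrier here is an electronic energy at B3LYP-D3(BJ)/def2-SVP; the geometries are those optimised in the gas phase, and a solvent model enters by single-point energies on them. The barrier of this step is 33.8 kcal/mol in the gas phase, 30.7 kcal/mol in a conductor-like polarizable continuum model of acetonitrile; the shift with the change of medium is -3.1 kcal/mol. In the class as counted, 79 steps, the shifts centre on a median of -1.9 kcal/mol, with eight of ten inside -3.1 kcal/mol to -1.3 kcal/mol; this step, itself counted, lies at the lower edge of that span. As for a further step of this class, the class's rule gives that step's barrier in the conductor-like model of acetonitrile as the one in the gas phase less 1.9 kcal/mol, the margin being 1.2 kcal/mol, the span's greatest distance from the median; the margin is on the shift alone, not on how true the continuum model is; at 1.2 kcal/mol the margin is over half of the median's 1.9 kcal/mol: the rule says which way the barrier shifts rather than how far. On the present step 33.8 kcal/mol less 1.9 kcal/mol comes out at 31.9 kcal/mol, beside 30.7 kcal/mol computed in the conductor-like model of acetonitrile; the gap, 1.2 kcal/mol, lies inside the margin; had nothing been taken off, 3.1 kcal/mol would lie between the two.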